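Bonds to make and break, read off `CC[C:8](=[O:2])/[CH:9]=[C:3](/C)[O:5][C:6](=O)c1ccco1>>CC/[C:8]([O:2][C:6](=O)c1ccco1)=[CH:9]/[C:3](C)=[O:5]`: O2-C6 forms and O5-C6 breaks. As drawn, from left to right, this step is a 1,5-shift of an acyl group between the two oxygens of an enol ester of a 1,3-dicarbonyl compound.

Reactant, atom by atom. C8 carries an ethyl group and is a ketone carbon, doubly bonded to O2 and singly bonded to C9. C9 bears one hydrogen and is doubly bonded to C3. C3 carries a methyl group and is singly bonded to O5, the enol oxygen. O5 is in turn singly bonded to C6, the carbon of the acyl group. C6 bears a doubly bonded oxygen of its own and a furan ring, attached at the ring carbon next to the ring oxygen; that ring has five atoms, four carbons and one oxygen. So O2 and O5 are joined through the three carbons C8, C9 and C3, and the acyl group is attached at O5.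

Along that chain, four bond orders change as well. C8-C9 rises to a double bond and C3-O5 rises to a double bond. O2-C8 drops to a single bond and C9-C3 drops to a single bond. The two ends of the chain carry different groups, ethyl on the C8 side and methyl on the C3 side, so reactant and product are two different isomers.

The product `CC/[C:8](=[CH:9]/[C:3](C)=[O:5])[O:2][C:6](=O)c1ccco1` has the acyl group on O2, which makes C8 the enol carbon, and it has O5 as a ketone oxygen, which makes C3 the carbon of a methyl ketone. C6 still bears its furan ring and its doubly bonded oxygen.

Gas phase, electronic energies, barriers from the reactant at its lowest located minimum; the geometries come from B3LYP-D3(BJ)/def2-SVP. +0.2 kcal/mol: by so much this step's barrier moves from B3LYP-D3(BJ)/def2-SVP, 15.3 kcal/mol, to ωB97M-V/def2-TZVP, 15.5 kcal/mol. For that change the class's median is +1.8 kcal/mol over 160 steps computed alike; eight of ten lie between +1.0 kcal/mol and +2.9 kcal/mol; this step lies under the lower end of that span. The barrier at B3LYP-D3(BJ)/def2-SVP with the class's median added came within 1.1 kcal/mol of the barrier at ωB97M-V/def2-TZVP in eight of ten or more of these steps: allow for as much on a next step of the class. Tried on this step: 17.1 kcal/mol expected, 15.5 kcal/mol found at ωB97M-V/def2-TZVP: off by 1.6 kcal/mol, outside the allowance.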